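`c1ccc([CH:2]=[N+:5]=[N-:4])cc1.C1CC[C:8](=[S:7])CC1`

Which bonds have to be made and which have to be broken among C2, N5, N4, S7 and C8? You start from the reaction as drawn: `c1ccc([CH:2]=[N+:5]=[N-:4])cc1.C1CC[C:8](=[S:7])CC1>>c1ccc([C@@H:2]2[N:5]=[N:4][C:8]3(CCCCC3)[S:7]2)cc1`. As drawn, from left to right, this step is a 1,3-dipolar cycloaddition of a diazo compound to a thiocarbonyl group.

What are the two molecules on the left? One is phenyldiazomethane, a chain of three atoms, C2, N5 and N4, drawn with a formal plus charge on N5 and a formal minus charge on N4. The other is cyclohexanethione, whose thiocarbonyl group is the double bond S7-C8.

And on the right? You find a single molecule, with a ring of five atoms that runs C2, N5, N4, C8, S7 and closes back onto C2. The formal charges on N5 and N4 are gone from this drawing.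

Which bonds are new? Two form: C2-S7 joins the carbon end of the chain to the sulfur, and N4-C8 joins the nitrogen end to the thiocarbonyl carbon. Which bonds are gone? Neither old connection is lost outright, as drawn: C2-N5 drops to a single bond, and S7-C8 drops to a single bond.

What sits at C2 and C8? C2 bears a phenyl group and one hydrogen, and in the product it is a stereocentre, drawn in one configuration. C8 is a member of a six-membered carbon ring, and in the product it is the spiro atom shared with the new ring.

A single level serves throughout, B3LYP-D3(BJ)/def2-SVP in the gas phase, for geometries and harmonic frequencies too; the two reaction energies told here are taken between the separate, relaxed molecules of the two sides, as the product side's energy less the reactant side's; in this class two molecules become one. This step has an electronic reaction energy of -27.6 kcal/mol; with zero-point energy it stands at -24.4 kcal/mol: a correction of +3.2 kcal/mol. Every vibration keeps some energy even at absolute zero, its zero-point energy; where two molecules join, part of their translation and rotation turns into new vibrations, which add to the product side's zero-point energy. For the 22,029 computed steps of whatever class in which two molecules become one, the largest with 28 non-hydrogen atoms, the median of the corrections is +4.5 kcal/mol and four in five fall between +3.4 kcal/mol and +5.6 kcal/mol; so a step of no known class is estimated by its electronic reaction energy plus 4.5 kcal/mol, with 1.1 kcal/mol as the margin. That margin comes from the classes counted, most of them cycloadditions, and holds less often outside them. Counting this class alone, 71 steps give a median correction of +4.0 kcal/mol, four in five between +3.4 kcal/mol and +4.7 kcal/mol; this step lies under that range. The finer rule puts the reaction energy with zero-point energy of a further step of the class at its electronic reaction energy plus 4.0 kcal/mol, margin 0.7 kcal/mol, that range's farthest reach from its median; the two margins come from how far the corrections scatter; the error of the level itself is in neither. Here the rule by the count of molecules yields -23.1 kcal/mol and the calculation -24.4 kcal/mol: a gap of 1.3 kcal/mol, outside that rule's margin of 1.1 kcal/mol. The class's rule yields -27.6 kcal/mol plus 4.0 kcal/mol, that is -23.6 kcal/mol, and leaves 0.8 kcal/mol to the computed -24.4 kcal/mol: outside the class's margin of 0.7 kcal/mol; of the two the class's rule lands nearer.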